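Start with the bonds that have to be made and broken in `O=[c:5]1[o:6][n:7][c:3](-[c:8]2ccc(C(F)F)cc2)[o:9]1>>O=[C:5]=[O:6].FC(F)c1cc[c:8]([N:7]=[C:3]=[O:9])cc1`. As drawn, from left to right, this step is a loss of carbon dioxide from a dioxazolone to an isocyanate (the Lossen type). C8-N7 is the one bond that forms, joining two atoms that are apart on the left. Three bonds are gone on the right: C8-C3, N7-O6 and C5-O9.

The left side is a single molecule, `O=[c:5]1[o:6][n:7][c:3](-[c:8]2ccc(C(F)F)cc2)[o:9]1`. Its five-membered ring runs C5, O6, N7, C3, O9 and back to C5. C5 holds both ring oxygens and also carries a third oxygen outside the ring, as a carbonyl group. O6 is the ring oxygen bonded to N7, and O9 is the one bonded to C3. N7 has a double bond to C3 and no substituent. C3 bears a benzene ring through C8, and the ring carbon para to C8 carries the difluoromethyl group. No atom on either side has a formal charge.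

The right side has two molecules. One is `O=[C:5]=[O:6]`, carbon dioxide, built from C5, O6 and the carbonyl oxygen. O6-C5 rises to a double bond. The other is `[O:9]=[C:3]=[N:7][c:8]1ccc(C(F)F)cc1`, the isocyanate, where N7 links C8 to C3 and C3 ends in O9. C3-O9 rises to a double bond. C8 passes from C3 to N7, which puts the benzene ring on nitrogen. The five-membered ring has no counterpart on the right.

All energies are electronic energies in the gas phase; the geometries come from B3LYP-D3(BJ)/def2-SVP and stay the same at both levels; reaction energies are differences between the separate, relaxed molecules of the two sides. At B3LYP-D3(BJ)/def2-SVP this step's reaction energy is -41.7 kcal/mol; at ωB97M-V/def2-TZVP it is -38.7 kcal/mol, a shift of +3.0 kcal/mol. Over 256 counted steps of this class, the shift has its median at +3.1 kcal/mol; +2.8 kcal/mol to +3.5 kcal/mol holds eight of ten; this step, one of those counted, lies inside that span. As to a further step of the class, the estimate of the reaction energy at ωB97M-V/def2-TZVP is the value at B3LYP-D3(BJ)/def2-SVP plus 3.1 kcal/mol, give or take 0.4 kcal/mol, that span's farthest reach from its median; the margin tells how well the one level can stand in for the other in this class, not how accurate either is. Worked on this step, -41.7 kcal/mol plus 3.1 kcal/mol makes -38.6 kcal/mol, where ωB97M-V/def2-TZVP gives -38.7 kcal/mol; 0.1 kcal/mol apart, inside the margin.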